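`C/[N+:2]([CH2-:3])=[CH:9]\[C:7](C)=O.[CH:8]#[CH:4]>>C[N:2]1[CH2:3][CH:4]=[CH:8][C@H:9]1[C:7](C)=O`

`C/[N+:2]([CH2-:3])=[CH:9]\c1ccc(F)cc1.[CH:8]#[CH:4]>>C[N:2]1[CH2:3][CH:4]=[CH:8][C@H:9]1c1ccc(F)cc1`

The two reactions shown share their class: either one, taken from left to right as drawn, is a 1,3-dipolar cycloaddition of an azomethine ylide to an alkyne.

The acetyl member and the 4-fluorophenyl member differ in one group, the group on C9: an acetyl group in the acetyl member, bonded through its carbonyl carbon C7, and a 4-fluorophenyl group in the 4-fluorophenyl member, bonded through a ring carbon. On the left-hand side of each reaction stand two molecules. One is the azomethine ylide, in which N2 bears a methyl group and a formal positive charge, has a single bond to C3, a methylene carbon with a formal negative charge, and has a double bond to C9. The other is ethyne, with C8 and C4 joined by a triple bond. On the right-hand side stands one neutral molecule with a ring of five atoms: N2, C3, C4, C8 and C9. The bonds C9-C8 and C3-C4 are new on that side. No bond between two atoms is gone: C8-C4 is a double bond on the right-hand side, and C9-N2 a single bond. On both sides the changed group sits on C9, itself an atom whose bonds change. The fluorine of the 4-fluorophenyl group stands on the ring carbon opposite the one bonded to C9.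

The four numbers rest on the structures optimised in the gas phase; lower means further towards the negative; at 1.0 kcal/mol or less apart, two reaction energies are too close to call; right-hand side less left-hand side, taken between the separate, relaxed molecules of the two sides: that is either member's reaction energy; neither the kind of energy nor the level changes: each number is an electronic reaction energy at B3LYP-D3(BJ)/def2-SVP.

In the gas phase the reaction energy of the acetyl member is -72.3 kcal/mol and that of the 4-fluorophenyl member -85.7 kcal/mol, so that the 4-fluorophenyl member lies 13.4 kcal/mol lower.

The acetyl member's reaction energy in a conductor-like polarizable continuum model of acetonitrile amounts to -66.9 kcal/mol, the 4-fluorophenyl member's to -80.9 kcal/mol; the difference comes to 14.0 kcal/mol, and the lower value belongs to the 4-fluorophenyl member.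

On paper, the 4-fluorophenyl member's reaction forwards and the acetyl member's backwards add up to an exchange, whose energy is the 4-fluorophenyl member's reaction energy less the acetyl member's.

The step from the gas phase to the conductor-like model of acetonitrile changes the reaction energy of the acetyl member by +5.4 kcal/mol and that of the 4-fluorophenyl member by +4.8 kcal/mol: the difference goes from -13.4 kcal/mol to -14.0 kcal/mol, a change of 0.6 kcal/mol.

Within the class (545 counted pairs from 374 reactions), the median shift of a reaction energy is 4.2 kcal/mol in size, the median change of a difference 0.8 kcal/mol; eight in ten differences change by 1.5 kcal/mol or less; a lower member is named in the gas phase in 468 pairs; in the conductor-like model of acetonitrile that member stays lower in 444, gives way in none, and the call is too close in 24; that count includes this pair.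

If the pair is a new one of this class, carry the difference in the gas phase over unchanged; eight times out of ten the difference in the conductor-like model of acetonitrile lies within 1.5 kcal/mol of that; of the 468 ranked pairs the ranking survives in 444; single reaction energies are shifted at least twice as much, 4.2 kcal/mol against 0.8 kcal/mol in the median; what is measured is the change of medium, not the error of the continuum model.

For this pair the rule is off by 0.6 kcal/mol, a miss within the 1.5 kcal/mol that covers eight pairs in ten; the 4-fluorophenyl member stays the lower member, in the gas phase and in the conductor-like model of acetonitrile.

How often such an estimate holds was counted on some computed cases of the class; for further cases it may hold less often.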